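`COC[C@:3]1(C)[CH:5]=[CH:2][CH2:1][S:4]1(=O)=O>>COC/[C:3](C)=[CH:5]/[CH:2]=[CH2:1].O=[S:4]=O`

`COc1ccc([C@:3]2(C)[CH:5]=[CH:2][CH2:1][S:4]2(=O)=O)cc1>>COc1ccc(/[C:3](C)=[CH:5]/[CH:2]=[CH2:1])cc1.O=[S:4]=O`

Read from left to right, both reactions drawn here are of one class: each is a cheletropic loss of sulfur dioxide from a 3-sulfolene to a diene.

The single change between the two structures is the group on C3: a methoxymethyl group in the methoxymethyl member, a 4-methoxyphenyl group in the 4-methoxyphenyl member. The methoxymethyl group is attached through a methylene carbon that carries a methoxy oxygen; the 4-methoxyphenyl group is attached through a carbon of a benzene ring that carries a methoxy group at the opposite ring position. Each reactant is a five-membered cyclic sulfone with one carbon-carbon double bond in the ring and two oxygens on sulfur. Around the ring, S4 is bonded to C1 and C3, C1 is a methylene carbon bonded to C2, C2 and C5 are the two alkene carbons, each with one hydrogen, and C5 is bonded to C3. C3 is a quaternary stereocentre that holds S4, C5, a methyl group and the changed group. The changed group thus stands directly on an atom that loses a bond in the reaction. In both members, C3-S4 breaks and C1-S4 breaks, and no new connection between atoms appears. C3-C5 rises to a double bond, C2-C1 rises to a double bond, and C5-C2 drops to a single bond. The products are sulfur dioxide, which holds S4 and its two oxygens, and an open-chain diene with a terminal methylene at C1 and with the methyl group and the changed group on C3.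

Both members' barriers are counted from the reactant at its lowest located minimum; the kind of energy and the level stay the same throughout: electronic energy, at B3LYP-D3(BJ)/def2-SVP; a gap is called only where it is larger than 1.0 kcal/mol; the geometries come from the gas phase for both media. In the gas phase the barrier is 23.8 kcal/mol for the methoxymethyl member and 17.2 kcal/mol for the 4-methoxyphenyl member; the gap is 6.6 kcal/mol, and the lower barrier is the 4-methoxyphenyl member's. In a conductor-like polarizable continuum model of acetonitrile the calculation gives 23.9 kcal/mol for the methoxymethyl member and 18.0 kcal/mol for the 4-methoxyphenyl member; the gap is 5.9 kcal/mol, and the lower barrier is the 4-methoxyphenyl member's. The change from the gas phase to the conductor-like model of acetonitrile moves the methoxymethyl member's barrier by +0.1 kcal/mol and the 4-methoxyphenyl member's by +0.8 kcal/mol: the gap (the 4-methoxyphenyl member's barrier less the methoxymethyl member's) goes from -6.6 kcal/mol to -5.9 kcal/mol and so moves by 0.7 kcal/mol. Taking the counted pairs of the class together, 397 pairs of 293 reactions, the same change of medium moves a barrier by 0.9 kcal/mol in the median and a pair's gap by 0.7 kcal/mol, sizes without sign; eight of ten gaps move by 1.5 kcal/mol or less; 225 of the pairs have a gap that is called in the gas phase: in the conductor-like model of acetonitrile the order is kept in 173 of these, turned round in 1 and too close to call in 51; this pair is one of those counted. Should a further pair of this class come up, the gap in the conductor-like model of acetonitrile is usually found within 1.5 kcal/mol of the gap in the gas phase; against a gap's 0.7 kcal/mol, a barrier's own median move is 0.9 kcal/mol: more, but not twice as much; the 1.5 kcal/mol comes from the spread of the gaps' moves and says nothing of the error of the continuum model. For this pair the gap's move is 0.7 kcal/mol: within the 1.5 kcal/mol that covers eight cases of ten; the order of the two holds, with the 4-methoxyphenyl member the lower in the gas phase as in the conductor-like model of acetonitrile.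

How often such an estimate holds was counted on some computed cases of the class; for further cases it may hold less often.

Outside that comparison, on the same geometries, the more reliable ωB97M-V/def2-TZVP gives gas-phase barriers of 37.5 kcal/mol for the methoxymethyl member and 31.8 kcal/mol for the 4-methoxyphenyl member.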